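What barrier does `C[C:9]#[N+:6][CH2-:3].CC(=O)OC[C:1]#[C:4]C>>CC(=O)OC[C:1]1=[C:4](C)[CH2:3][N:6]=[C:9]1C` have, and what should I allow for a next step of its kind?

Two bonds have to be made, C9-C1 and C3-C4, and no bond is broken outright. As drawn, from left to right, this step is a 1,3-dipolar cycloaddition of a nitrile ylide to an alkyne. In the ylide `[CH2-:3][N+:6]#[C:9]C`, C9 carries a methyl group and is triple-bonded to N6, which bears the formal positive charge. N6 is also bonded to C3, a methylene end bearing the formal negative charge. The alkyne `C[C:4]#[C:1]COC(C)=O` has C1-C4 as its triple bond. C1 carries a methylene group linked through oxygen to an acetyl group, and C4 carries a methyl group. The neutral product `CC(=O)OC[C:1]1=[C:4](C)[CH2:3][N:6]=[C:9]1C` holds a new five-membered ring with N6 as its one nitrogen atom, and C1-C4 is a double bond in that ring. The nitrogen atom is now double-bonded to C9, which bears its methyl group and the new bond to C1, while C3 is a ring methylene bonded to C4. The geometries come from B3LYP-D3(BJ)/def2-SVP; the barriers, electronic energies in the gas phase, count from the separated molecules. Between B3LYP/def2-SVP and B3LYP-D3(BJ)/def2-SVP this step's barrier moves by -6.6 kcal/mol: from 12.0 kcal/mol to 5.4 kcal/mol. The class's own record, 143 steps computed alike: a median move of -6.3 kcal/mol, eight of ten from -9.1 kcal/mol to -5.2 kcal/mol: this step lies inside that span. For a next step of this class computed alike, add the class's median to its barrier at B3LYP/def2-SVP and allow 2.8 kcal/mol either way for the barrier at B3LYP-D3(BJ)/def2-SVP: it held in eight of ten or more of these steps. With nothing added this step's barriers at B3LYP/def2-SVP and at B3LYP-D3(BJ)/def2-SVP lie 6.6 kcal/mol apart; the sum with the median, 5.7 kcal/mol, is 0.3 kcal/mol off, within the allowance. The 143 steps counted do not include this step.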